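As drawn, `Fc1c(F)c(F)c([N:4]=[N+:2]=[N-:9])c(F)c1F.C[C:1](C)=[CH:5][N+](=O)[O-]>>C[C:1]1(C)[N:4](c2c(F)c(F)c(F)c(F)c2F)[N:2]=[N:9][C@H:5]1[N+](=O)[O-]` joins an azide to `C[C:1](C)=[CH:5][N+](=O)[O-]`, an alkene whose C1 carries two methyl groups and whose C5 carries a nitro group and a hydrogen. That alkene is common to both members of this pair. The azide is `[N-:9]=[N+:2]=[N:4]c1c(F)c(F)c(F)c(F)c1F` in the pentafluorophenyl member and `N#Cc1cccc([N:4]=[N+:2]=[N-:9])c1` in the 3-cyanophenyl member. Two bonds form, N4-C1 and N9-C5, and C1-C5 and N2-N4 each drop to a single bond. The product `CC1(C)[C@H]([N+](=O)[O-])N=NN1c1c(F)c(F)c(F)c(F)c1F` holds a ring of five atoms.

The one change is the aryl group, and it stands directly on N4, an atom of a forming bond. In the pentafluorophenyl member all five remaining ring positions bear fluorine, with two fluorines ortho to the ring carbon bonded to N4. In the 3-cyanophenyl member the cyano group stands meta to that carbon, and the other ring positions bear hydrogen.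

The forecaster reasoned that the filled orbital of the azide would donate into the empty orbital of the electron-poor nitroalkene. The forecaster argued that a more electron-rich azide would then be the better partner, and that anything draining density from the azide nitrogens would raise the barrier. A single meta cyano group was thought to withdraw only moderately. The forecaster judged that five fluorines would withdraw far more strongly and leave the pentafluorophenyl azide a distinctly poorer donor. The forecaster expected the 3-cyanophenyl azide to react through the lower transition state, and it expected the pentafluorophenyl azide to lie above it by a stated gap.

Unless something else is named, barriers are counted from the separated molecules and given in electronic energy, in the gas phase, at ωB97M-V/def2-TZVP//B3LYP-D3(BJ)/def2-SVP. The blind forecast that the 3-cyanophenyl member would have the lower barrier does not hold: the barrier in electronic energy above the separated molecules at ωB97M-V/def2-TZVP//B3LYP-D3(BJ)/def2-SVP in the gas phase for the pentafluorophenyl member, 16.8 kcal/mol, is lower than that for the 3-cyanophenyl member, 18.5 kcal/mol. As to the size of the separation, the blind forecast of 3.0 kcal/mol for the gap by which the 3-cyanophenyl member would lie below the other, both barriers taken in electronic energy above the separated molecules at ωB97M-V/def2-TZVP//B3LYP-D3(BJ)/def2-SVP in the gas phase, came out 4.7 kcal/mol too large. The barrier in electronic energy above the separated molecules at ωB97M-V/def2-TZVP//B3LYP-D3(BJ)/def2-SVP in the gas phase of the pentafluorophenyl member lies 1.7 kcal/mol below that of the 3-cyanophenyl member.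

The transition states come next. The bond orders are of Wiberg's kind, in the IAO basis, at B3LYP-D3(BJ)/def2-SVP. The aryl group stands on N4, and the bond to ask about is N4-C1, with N9-C5 at the terminal nitrogen of the azide beside it. How far has each new bond come in each member? At the transition state of the pentafluorophenyl member, N9-C5 and N4-C1 are about equally far along, and N4-C1 and N9-C5 are about equally far along at the transition state of the 3-cyanophenyl member. Set side by side, the two members are about the same in the mean share of their change in bond order that the two forming bonds have made, the share of its change in bond order that N4-C1 has made, the share of its change in bond order that N9-C5 has made and the synchronicity, all at the transition state. As for the place of the saddle point on the path, the transition state is early in both members.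

Beyond the transition state stands the product, and there the reaction energy in electronic energy between the separate, relaxed molecules of the two sides at ωB97M-V/def2-TZVP//B3LYP-D3(BJ)/def2-SVP in the gas phase for the 3-cyanophenyl member, -26.7 kcal/mol, is higher than that for the pentafluorophenyl member, -28.3 kcal/mol. For the method that supplied the geometries, the barrier in electronic energy above the separated molecules at B3LYP-D3(BJ)/def2-SVP in the gas phase for the pentafluorophenyl member, 11.6 kcal/mol, is lower than that for the 3-cyanophenyl member, 13.5 kcal/mol.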